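What happens in this step, bond by bond, and what does its barrier tell me about a next step of the same kind?

Begin with the groups on the reacting atoms as drawn in `C=C/[CH:1]=[N+:5](/C)[O-:2].C/[CH:7]=[N:6]/C>>C=C[C@H:1]1[N:5](C)[O:2][N:6](C)[C@@H:7]1C`. In `C=C/[CH:1]=[N+:5](/C)[O-:2]`, C1 carries a vinyl group and one hydrogen and is double-bonded to N5. N5 carries a methyl group and a positive formal charge, and O2, bonded to N5, carries the negative one. In `C/[CH:7]=[N:6]/C`, C7 carries a methyl group and one hydrogen and is double-bonded to N6, which carries a methyl group.

As drawn, from left to right, this step is a 1,3-dipolar cycloaddition of a nitrone to an imine. This way round is one of two ways in which these two partners could add; calculation alone does not settle which way such partners take in an experiment.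

Two bonds form: C1-C7 joins the two carbons, and O2-N6 joins the oxygen of one molecule to the nitrogen of the other. C1-N5 drops to a single bond, and C7-N6 drops to a single bond. The product, `C=C[C@H:1]1[N:5](C)[O:2][N:6](C)[C@@H:7]1C`, has a new five-membered ring of C1, C7, N6, O2 and N5. O2 now stands between N5 and N6, and neither O2 nor N5 bears a formal charge.

Gas phase, electronic energies, barriers from the separated molecules; the geometries come from B3LYP-D3(BJ)/def2-SVP. +6.0 kcal/mol: by so much this step's barrier moves from B3LYP-D3(BJ)/def2-SVP, 24.9 kcal/mol, to B3LYP-D3(BJ)/def2-TZVP, 30.9 kcal/mol. In its class, 65 steps computed alike, the same change comes to +5.2 kcal/mol in the median and to between +4.1 kcal/mol and +6.7 kcal/mol in eight of ten: this step lies inside that span. Take what B3LYP-D3(BJ)/def2-SVP gives for the barrier of a next step computed alike, add the class's median, and the result estimates the B3LYP-D3(BJ)/def2-TZVP barrier within an allowance of 1.5 kcal/mol: it held in eight of ten or more of these steps. This step's own barriers, 24.9 kcal/mol at B3LYP-D3(BJ)/def2-SVP and 30.9 kcal/mol at B3LYP-D3(BJ)/def2-TZVP, differ by 6.0 kcal/mol; after the median is added the sum, 30.1 kcal/mol, stands 0.8 kcal/mol away, within the allowance. The 65 steps counted do not include this step.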